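`Fc1c(F)c(F)c([B:8](c2c(F)c(F)c(F)c(F)c2F)[CH2:6][C:3]#[N:2])c(F)c1F`

Note to self, read the structures before anything else. B8 carries two pentafluorophenyl rings, and its third group is the methylene carbon C6. C6 is joined to C3, and C3 is triple-bonded to N2, the far end of the cyano group. So the boron starts out on carbon with the nitrogen two bonds further down the chain. The step as drawn: `Fc1c(F)c(F)c([B:8](c2c(F)c(F)c(F)c(F)c2F)[CH2:6][C:3]#[N:2])c(F)c1F>>Fc1c(F)c(F)c([B:8](c2c(F)c(F)c(F)c(F)c2F)[N:2]=[C:3]=[CH2:6])c(F)c1F`.

As drawn, from left to right, this step is a 1,3 shift of boron from carbon to nitrogen in alpha-boryl nitriles.

B8-N2 forms and B8-C6 breaks, while C6-C3 rises to a double bond. C3 stays between C6 and N2 on both sides of the arrow.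

From these structures one would expect boron to reach for nitrogen. The forecaster reasoned that the two pentafluorophenyl rings would make boron strongly Lewis acidic, with an empty p orbital seeking a donor. It reasoned that the lone pair on N2 would be the nearest donor. As boron left C6, the negative charge developing there was expected to spread through C3 onto N2. The forecaster pictured the two bond changes as strongly coupled, with boron bridging the three-atom chain. It expected a single stage with one transition state, and it expected that transition state roughly midway along the path. Because boron should be so eager for a donor, the pull toward N2 should lead and the loss of B8-C6 should trail slightly. B8-N2 was thought to be the earlier change. The forecaster argued that the cost would lie in the carbon-boron bond to be broken and in the triple-bond character lost from the nitrile.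

Conventions for what comes next, so that I keep them straight later. Unless something else is named, an energy here is an electronic energy at B3LYP-D3(BJ)/def2-SVP in the gas phase and a barrier is counted from the minimum at the reactant end of the path. The bond orders are of Wiberg's kind, in the IAO basis.

Now follow the two bonds at boron, B8-N2 and B8-C6: at 2% of the stretch of the path in which the bonds change, the electronic energy at B3LYP-D3(BJ)/def2-SVP in the gas phase is 10.7 kcal/mol above the minimum at the reactant end of the path, with B8-N2 at 2.67 Å (bond order 0.11), B8-C6 at 1.60 Å (0.91).

Where does the transition state lie? The transition state lies at 50% of the stretch of the path in which the bonds change.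

The calculation puts the climb, with the energy taken at the second level, at a 24.5 kcal/mol barrier at ωB97M-V/def2-TZVP//B3LYP-D3(BJ)/def2-SVP in the gas phase, in electronic energy, above the minimum at the reactant end of the path. The path itself has a 25.7 kcal/mol barrier at B3LYP-D3(BJ)/def2-SVP in the gas phase, in electronic energy, above the minimum at the reactant end of the path. The blind forecast of 25.0 kcal/mol for the barrier in electronic energy above the minimum at the reactant end of the path at B3LYP-D3(BJ)/def2-SVP in the gas phase came out 0.7 kcal/mol too low, which counts as a hit.

As to the position of the saddle point, the blind forecast that the transition state would be central holds: at the transition state the two forming and breaking bonds stand, on average, at 56% of their change in bond order; under 40% counts as early and over 60% as late, so it is central; the per cent of the stretch measures something else, the place on the way.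

Do the two bonds at boron change together or one after the other? B8-N2 reaches half of its change at 51% of the stretch of the path in which the bonds change; B8-C6 reaches half of its change at 45% of that stretch. The blind forecast that B8-N2 would change before B8-C6 along the path is one that the numbers lean against: they put B8-C6 ahead, though not by enough on every measure for a firm call.

For the shape of the profile, the forecast that the path would run in one stage holds: the path runs in one stage.

Back to B8-N2 and B8-C6 once more, at the far side of the stretch: at 98% of the stretch of the path in which the bonds change, the electronic energy at B3LYP-D3(BJ)/def2-SVP in the gas phase is 13.1 kcal/mol above the minimum at the reactant end of the path, with B8-N2 at 1.47 Å (bond order 1.01), B8-C6 at 3.04 Å (0.04).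

At 98% of that stretch the path is not yet at its end: the energy there lies 21.9 kcal/mol above the minimum at the product end of the path. The step comes with a -8.8 kcal/mol reaction energy at B3LYP-D3(BJ)/def2-SVP in the gas phase, in electronic energy, between the minima at the two ends of the path.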